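A forecaster looking at this step could see the drawn structures, the bonds that change, the level and the medium. It could see no energy, no computed length, no bond order and no charge. The step as drawn is `CC(=O)[N-:1]/[N+:4](C)=[N:2]/C(F)F.FC(F)(F)[C:3]#[CH:6]>>CC(=O)[N:1]1[N:4](C)[N:2](C(F)F)[C:3](C(F)(F)F)=[CH:6]1`.

The step drawn here, read from left to right, is a 1,3-dipolar cycloaddition of an azimine to an alkyne.

Partner A is `CC(=O)[N-:1]/[N+:4](C)=[N:2]/C(F)F`, which bears N1, N2 and N4, and partner B is `[CH:6]#[C:3]C(F)(F)F`, which bears C3 and C6.

The structures themselves can be read without any calculation. N1 carries the acetyl group and a formal negative charge. N4 stands between N1 and N2, carries the methyl group and bears a formal positive charge. N2 carries the difluoromethyl group and is drawn with a double bond to N4. On the other side, C3 carries the trifluoromethyl group, C6 carries the hydrogen, and the two are joined by a triple bond. Two bonds form, N2-C3 and N1-C6. The product is a five-membered ring of N1, N4, N2, C3 and C6, with a double bond between C3 and C6, and it is drawn without formal charges. N2-N4 drops to a single bond.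

The forecaster began with the two ends of the azimine. The forecaster reasoned that the acetyl group would delocalise some charge from N1 but leave it the more nucleophilic end. It thought the difluoromethyl group would make N2 less nucleophilic. It expected the trifluoromethyl group to polarise the triple bond and make C6 the electrophilic site. The forecaster concluded that the pairing of N1 with C6 would be the electronically matched one. It expected N1-C6 to be noticeably shorter than N2-C3 at the transition state. From that reasoning the forecaster inferred a definite length for each of the two bonds. The forecaster expected the match between the partners to lower the barrier, and it thought the lost conjugation of the dipole would keep the barrier from being negligible. Counting from the complex of the partners, the forecaster inferred a single figure for that barrier. It judged that the bond it expected to be the more developed would go far enough to make the transition state central.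

The calculation can now take these questions in turn, beginning with the course of the path. In the calculation, the path runs in one stage. The next question is the geometry of the saddle point. The optimised structure has N2-C3 at 2.26 Å at the transition state. The forecast of 2.40 Å for N2-C3 came out 0.14 Å too long, which counts as a hit. The same structure has N1-C6 at 2.09 Å. The forecast of 2.12 Å for N1-C6 came out 0.03 Å too long, which counts as a hit. For scale, the product has N2-C3 at 1.44 Å at the product end of the path and N1-C6 at 1.39 Å.

Distances alone leave open how far the bonding has come. For that question, by bond order is meant the Wiberg bond order in the IAO basis, by charge the IAO charge, at B3LYP-D3(BJ)/def2-SVP. The two new contacts show an N2-C3 bond order of 0.26 at the transition state and an N1-C6 bond order of 0.34. The bonds already present in the partners show an N2-N4 bond order of 1.38, an N1-N4 bond order of 1.28 and a C3-C6 bond order of 2.48. Measured over the whole step, N2-C3 has made 26% of its change in bond order, and N1-C6 has made 30% of its change in bond order. The two forming bonds have made 28% of their change in bond order on average. The blind forecast that the transition state would be central does not hold: the transition state is early.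

Charge passes between the partners as well: partner A has given up 0.06 e of charge at the transition state, and partner B has taken up 0.06 e of charge at the transition state.

The energies come next, and for them the level is M06-2X/def2-TZVP//B3LYP-D3(BJ)/def2-SVP in the gas phase and the energies are given in electronic energy, unless something else is named; a barrier is counted from the complex of the two partners. The frontier orbitals are the natural place to start. Partner A has the HOMO of partner A at -7.2 eV at B3LYP-D3(BJ)/def2-SVP and the LUMO of partner A at -2.8 eV at B3LYP-D3(BJ)/def2-SVP. Partner B has the HOMO of partner B at -8.9 eV at B3LYP-D3(BJ)/def2-SVP and the LUMO of partner B at -0.3 eV at B3LYP-D3(BJ)/def2-SVP. The gap from the HOMO of partner B to the LUMO of partner A at B3LYP-D3(BJ)/def2-SVP, 6.0 eV, is smaller than the gap from the HOMO of partner A to the LUMO of partner B at B3LYP-D3(BJ)/def2-SVP, 6.8 eV.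

The overall energy of the step is the next matter. Between its two ends the calculation has a reaction energy in electronic energy between the minima at the two ends of the path at M06-2X/def2-TZVP//B3LYP-D3(BJ)/def2-SVP in the gas phase that comes to -66.0 kcal/mol.

The cost of reaching the saddle point can be divided between the partners. For partner A it is 5.5 kcal/mol of electronic energy to distort partner A into its transition-state shape at B3LYP-D3(BJ)/def2-SVP in the gas phase. For partner B it is 10.8 kcal/mol of electronic energy to distort partner B into its transition-state shape at B3LYP-D3(BJ)/def2-SVP in the gas phase. Against these stands an electronic interaction energy of -12.5 kcal/mol between the two distorted partners at the transition state at B3LYP-D3(BJ)/def2-SVP in the gas phase. The 5.5 kcal/mol of electronic energy to distort partner A, the 10.8 kcal/mol of electronic energy to distort partner B and the electronic interaction energy of -12.5 kcal/mol between them add up to the barrier of 3.8 kcal/mol in electronic energy above the separated molecules at B3LYP-D3(BJ)/def2-SVP in the gas phase.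

Last comes the figure the forecaster aimed at. The step has a barrier in electronic energy above the complex of the two partners at M06-2X/def2-TZVP//B3LYP-D3(BJ)/def2-SVP in the gas phase that comes to 14.5 kcal/mol. The blind forecast of 17.0 kcal/mol for the barrier in electronic energy above the complex of the two partners at M06-2X/def2-TZVP//B3LYP-D3(BJ)/def2-SVP in the gas phase came out 2.5 kcal/mol too high.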